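Question: for the reaction `[H]/[N:2]=[CH:8]\C.C/[CH:3]=[C:9](\C)[NH2:1]>>[H]/[N:1]=[C:9](\C)[CH:3](C)[CH:8](C)[NH2:2]`, describe how the bonds change along the path, where the transition state lies, and how high the barrier is.

Start with what the drawn structures show. The first molecule, `[H]/[N:2]=[CH:8]\C`, has a double bond between N2 and C8; C8 bears one methyl group and one hydrogen, and N2 bears one hydrogen. The second molecule, `C/[CH:3]=[C:9](\C)[NH2:1]`, has a double bond between C3 and C9. C3 carries a methyl group and a hydrogen. C9 carries a methyl group and the amino nitrogen N1, to which H1 is attached. In the product `[H]/[N:1]=[C:9](\C)[CH:3](C)[CH:8](C)[NH2:2]` the two molecules are joined. C3-C8 forms, H1-N2 forms, and N1-H1 breaks. C9-C3 drops to a single bond, C9-N1 rises to a double bond, and C8-N2 drops to a single bond. The atoms N1, C9, C3, C8, N2 and H1 make up a ring of six atoms at the transition state.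

What would one expect from these structures alone? The forecaster reasoned that the lone pair on N1 would push through C9 to C3. It reasoned that the carbon-carbon bond should therefore change ahead of the bond from H1 to N2. The forecaster pictured charge gathering on N2 as C3 comes near C8, so that N2 would then become basic enough to take H1. It expected all of this to pass over a single saddle with no intermediate. The forecaster judged that the transition state should sit in the middle of the path, since the carbon-carbon bond would be partly made there. The forecaster thought that the barrier should be like that of a polar ene reaction, since the hydrogen would shift easily within the ring of six.

Now follow the path from the reactant end. Two conventions come in here: what follows is electronic energy at B3LYP-D3(BJ)/def2-SVP in the gas phase wherever nothing else is named, with each barrier counted from the complex of the two partners, and the bond orders are of Wiberg's kind, in the IAO basis. The thing to look at near the start is where H1 stands between the two nitrogen atoms and how close the two carbon atoms are: at 25% of the stretch of the path in which the bonds change the electronic energy at B3LYP-D3(BJ)/def2-SVP in the gas phase is 13.9 kcal/mol above the complex of the two partners, with C3-C8 at 2.36 Å (bond order 0.17), H1-N2 at 1.66 Å (0.16), N1-H1 at 1.06 Å (0.75). Where is the top of the profile? On the location of the saddle point, the blind forecast that the transition state would be central holds: judged by how far the bond changes have come, the transition state is central. Its height comes out as a barrier in electronic energy above the complex of the two partners at B3LYP-D3(BJ)/def2-SVP in the gas phase that comes to 19.8 kcal/mol. A second level on the same geometry yields a barrier in electronic energy above the complex of the two partners at ωB97M-V/def2-TZVP//B3LYP-D3(BJ)/def2-SVP in the gas phase that comes to 25.3 kcal/mol. Against the former value, the blind forecast of 21.0 kcal/mol for the barrier in electronic energy above the complex of the two partners at B3LYP-D3(BJ)/def2-SVP in the gas phase came out 1.2 kcal/mol too high, which counts as a hit.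

Next comes the question of sequence. For the hydrogen and its two nitrogen atoms, along the path N1-H1 and H1-N2 change together. As to the carbon-carbon bond, the blind forecast that C3-C8 would change before H1-N2 along the path stays open: the calculation does not settle it. The forecast that the path would run in one stage holds: the path runs in one stage.

Finally, look at the product end, where the former H1 sits on N2 and the two carbon atoms are joined: at 99% of the stretch of the path in which the bonds change the electronic energy at B3LYP-D3(BJ)/def2-SVP in the gas phase is 9.4 kcal/mol below the complex of the two partners, with C3-C8 at 1.65 Å (bond order 0.90), H1-N2 at 1.03 Å (0.85), N1-H1 at 1.87 Å (0.07).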